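The forecaster had before it two drawn structures, the list of bonds that change, and the level and medium of the calculation to come; it had no energy, no geometry and no bond order. What the drawing shows is this: partner A is `[H]/N=[C:2](\C)[N@H+:9](C)[CH-:7]C`, which bears C2, C7 and N9, and partner B is `[CH4:1]`, which bears C1 and H1. In partner A the carbon C7 carries a formal negative charge and is bonded to N9, which carries the formal positive charge and is in turn bonded to the imine carbon C2. Four bonds are involved. C7-H1 forms and C1-C2 forms, while H1-C1 breaks and N9-C2 breaks, which leaves `C[C:2]([CH3:1])=N` and `C[CH2:7][NH:9]C`. The reacting atoms C7, H1, C1, C2 and N9 close a ring of five atoms at the transition state.

The forecaster reasoned that C7 would act as a base toward the methane hydrogen while the carbon left behind would attack C2. It thought that methane is neither acidic nor nucleophilic, so the hydrogen transfer should be the hardest part. The forecaster judged that the basic carbon and the electrophilic C2 would help, but it expected a loss of delocalisation on cleaving N9-C2 to cost energy, a mistaken premise, since the ammonium nitrogen N9 has no lone pair to share with the imine. Breaking a strong bond to hydrogen in a cyclic array with poor orbital alignment should, in the forecaster's view, keep the barrier very high. For the geometry, the forecaster pictured a new carbon-carbon contact that would be partly made yet still long, because the carbon nucleophile should develop only as the hydrogen leaves. The hydrogen was expected to stand roughly midway between its two carbons, with its old bond clearly stretched. The forecaster assumed that the products would lie only moderately below the reactants, and it concluded that the transition state should sit in the middle of the path.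

The optimised saddle point is characterised by a single imaginary frequency of 1321i cm-1. Within that mode, H1-C1 makes up 52% of the stretching of the four forming and breaking bonds in the imaginary mode, and C7-H1 makes up 47% of the stretching of the four forming and breaking bonds in the imaginary mode. The hydrogen in flight is found with H1-C1 at 1.49 Å at the transition state, to be set beside H1-C1 at 1.10 Å at the reactant end of the path. On this distance, the blind forecast of 1.35 Å for H1-C1 at the transition state came out 0.14 Å too short, which counts as a hit. Its new partner is reached with C7-H1 at 1.36 Å. The carbon-carbon contact is a separate matter: the computed structure has C1-C2 at 2.63 Å, against C1-C2 at 1.51 Å at the product end of the path. The blind forecast of 2.20 Å for C1-C2 at the transition state came out 0.43 Å too short. The bond to the departing nitrogen appears as N9-C2 at 1.52 Å, compared with N9-C2 at 1.47 Å at the reactant end of the path.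

How far each bond has changed needs a definition: bond orders are Wiberg bond orders in the IAO basis and charges are IAO charges, at B3LYP-D3(BJ)/def2-SVP. By that measure H1-C1 has covered 55% of the way to its product bond order at the transition state, and C7-H1 has covered 53% of the way to its product bond order. For the two bonds at C2 the calculation finds that C1-C2 has covered 13% of the way to its product bond order and that N9-C2 has covered 4% of the way to its product bond order. Over the whole set, on average the four forming and breaking bonds stand at 31% of their change in bond order. As to where the saddle point lies on the path, the blind forecast that the transition state would be central does not hold: the transition state is early.

The energies remain, and their convention comes first: barriers are counted from the complex of the two partners; unless something else is named they are given in electronic energy, in the gas phase, at ωB97M-V/def2-TZVP//B3LYP-D3(BJ)/def2-SVP. Between the two ends of the path the calculation yields a reaction energy in electronic energy between the minima at the two ends of the path at ωB97M-V/def2-TZVP//B3LYP-D3(BJ)/def2-SVP in the gas phase that comes to -61.1 kcal/mol. At this level the products lie further below the reactants than the forecaster had assumed. A decomposition is available from another starting point, where the 9.2 kcal/mol of electronic energy to distort partner A, the 35.7 kcal/mol of electronic energy to distort partner B and the electronic interaction energy of -22.6 kcal/mol between them add up to the barrier of 22.3 kcal/mol in electronic energy above the separated molecules at B3LYP-D3(BJ)/def2-SVP in the gas phase. From the complex itself the climb to the saddle point is a 29.0 kcal/mol barrier in electronic energy above the complex of the two partners at ωB97M-V/def2-TZVP//B3LYP-D3(BJ)/def2-SVP in the gas phase. Regarding this height, the blind forecast of 45.0 kcal/mol for the barrier in electronic energy above the complex of the two partners at ωB97M-V/def2-TZVP//B3LYP-D3(BJ)/def2-SVP in the gas phase came out 16.0 kcal/mol too high.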